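How far apart do two kinds of calculation put the barrier for this furan ring closure, and what do I allow for on a next step of its class?

Take the groups on the reacting atoms as the starting point, and read them off the reaction as drawn: `C[c:5]1o[c:3](O)[c:8](O)[cH:2]1>>C[C:5]12O[C:3]1(O)[C:8](O)=[CH:2]2`. The steps of its class are taken from two public data sets and computed anew: those in which the same pattern of bonds between the same elements forms, breaks and changes in order.

The reactant, `C[c:5]1[cH:2][c:8](O)[c:3](O)o1`, is a furan with three substituents on its five-membered ring of one oxygen and four carbons. C5 bears a methyl group and is bonded to the ring oxygen and to C2. C3 bears a hydroxyl group and is bonded to the same ring oxygen and to C8. C8 bears the second hydroxyl group, and C2 carries the one hydrogen on the ring. The two hydroxyl groups therefore sit on neighbouring carbons, and the ring oxygen stands between C3 and C5, the two carbons that become joined.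

In a drawing with localised bonds, C3-C8 and C5-C2 are the double bonds of the reactant, and C8-C2 is the single bond between them. One bond forms in this step, C3-C5, and none breaks. C3-C8 drops to a single bond, C5-C2 drops to a single bond, and C8-C2 rises to a double bond.

What is new in the product, `C[C:5]12[CH:2]=[C:8](O)[C:3]1(O)O2`, is a pair of rings that share C3-C5: a three-membered ring of C3, C5 and the oxygen, and a four-membered ring of C3, C5, C2 and C8. C3 and C5 each now have four single bonds, and C3 keeps its hydroxyl group and C5 its methyl group.

Geometries from B3LYP-D3(BJ)/def2-SVP; on them electronic energies in the gas phase, barriers from the minimum at the reactant end of the path. The barrier of this step: 91.5 kcal/mol at M06-2X/def2-TZVP; 90.4 kcal/mol at ωB97M-V/def2-TZVP; the move, -1.1 kcal/mol. Its class, 59 steps computed alike, has a median of -1.2 kcal/mol for that change, with eight of ten from -2.1 kcal/mol to -0.6 kcal/mol: this step lies inside that span. The barrier at M06-2X/def2-TZVP with the class's median added came within 0.9 kcal/mol of the barrier at ωB97M-V/def2-TZVP in eight of ten or more of these steps: allow for as much on a next step of the class. For this step the sum is 90.3 kcal/mol and the barrier at ωB97M-V/def2-TZVP 90.4 kcal/mol: 0.1 kcal/mol apart, within the allowance; without the median added the miss is 1.1 kcal/mol; this step is one of the 59 steps counted.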